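The forecaster thought at once of a cycloaddition in which the diazo group adds across the terminal double bond in a single event. The labelled reaction, for my own reference, is `CC[C:3](C)=[N+:9]=[N-:7].N#CC[CH:1]=[CH2:2]>>CC[C@:3]1(C)[N:9]=[N:7][C@H:1](CC#N)[CH2:2]1`. Reading the drawing: C3 carries an ethyl and a methyl group and is joined to N9, which is joined to N7. C1 and C2 make up the alkene, C2 is the methylene end, and C1 carries the methylene group that leads to the cyano group. C3-C2 forms and N7-C1 forms, so a five-membered ring closes. For names, partner A is `CC[C:3](C)=[N+:9]=[N-:7]`, which bears C3, N7 and N9, and partner B is `[CH2:2]=[CH:1]CC#N`, which bears C1 and C2.

Now the forecast. The forecaster reasoned that the two alkyl groups on the diazo carbon should make it the nucleophilic end of the dipole. It reasoned that the cyano group would act on the alkene only through induction, since a methylene group stands between them. The frontier orbital match was therefore expected to be moderate, and the barrier was expected to lie in the middle of the range for cycloadditions of this kind. The forecaster thought that the full substitution at the diazo carbon would push the barrier up somewhat.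

On geometry, the forecaster pictured attack of the diazo carbon on the terminal alkene carbon as the leading event, so that contact should be the closer of the two at the saddle point. The nitrogen end was thought to be the weaker nucleophile, and its contact with the internal alkene carbon was expected to stay longer. The forecaster argued that trading two pi bonds for two sigma bonds should release a lot of energy, and it inferred that the saddle point would look like the reactants, with both new bonds still long.

On to the calculation, geometry before energy. The reacting atoms form a ring of five atoms at the saddle point, and along the path the bonds change in one stage. The optimised saddle point has a C3-C2 distance of 2.23 Å at the transition state. On that carbon-carbon contact, the forecast of 2.30 Å for C3-C2 is 0.07 Å longer than the calculated value and counts as a hit. The other new contact comes out as an N7-C1 distance of 2.31 Å. The forecast of 2.55 Å for N7-C1 is 0.24 Å longer than the calculated value. For scale, the finished ring shows a C3-C2 distance of 1.55 Å at the product end of the path and an N7-C1 distance of 1.49 Å.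

How far have the bonds come at that point? A note on terms: by bond order is meant the Wiberg bond order in the IAO basis, by charge the IAO charge, at B3LYP-D3(BJ)/def2-SVP. In the computed bond orders, C3-C2 stands at 36% of its change in bond order at the transition state, and N7-C1 stands at 29% of its change in bond order. Worth writing down as well: on average the two forming bonds stand at 32% of their change in bond order. Turning to where the saddle point sits along the path: the blind forecast that the transition state would be early holds: the transition state is early.

Charge flow between the two molecules: partner A has given up 0.12 e of charge at the transition state. The orbital side reads as follows: the gap from the HOMO of partner B to the LUMO of partner A at B3LYP-D3(BJ)/def2-SVP, 6.7 eV, is larger than the gap from the HOMO of partner A to the LUMO of partner B at B3LYP-D3(BJ)/def2-SVP, 5.2 eV.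

Energies now. The convention for these notes: what follows is electronic energy at ωB97M-V/def2-TZVP on geometries from B3LYP-D3(BJ)/def2-SVP in the gas phase wherever nothing else is named, with each barrier counted from the separated molecules. The overall change is a -44.5 kcal/mol reaction energy in electronic energy between the separate, relaxed molecules of the two sides at ωB97M-V/def2-TZVP//B3LYP-D3(BJ)/def2-SVP in the gas phase. Splitting the climb into its parts, the 17.0 kcal/mol of electronic energy to distort partner A, the 6.9 kcal/mol of electronic energy to distort partner B and the electronic interaction energy of -19.1 kcal/mol between them add up to the barrier of 4.8 kcal/mol in electronic energy above the separated molecules at B3LYP-D3(BJ)/def2-SVP in the gas phase. A continuum check on the medium: going from the gas phase to the SMD (solvation model based on density) continuum model of acetonitrile at B3LYP-D3(BJ)/def2-SVP, in electronic energy, raises the barrier, counted from the separated molecules, by 2.0 kcal/mol. The number that I want to remember for this step is an 8.4 kcal/mol barrier in electronic energy above the separated molecules at ωB97M-V/def2-TZVP//B3LYP-D3(BJ)/def2-SVP in the gas phase. As to its height, the blind forecast of 18.0 kcal/mol for the barrier in electronic energy above the separated molecules at ωB97M-V/def2-TZVP//B3LYP-D3(BJ)/def2-SVP in the gas phase lies 9.6 kcal/mol over the calculated value.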